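Two groups sit on the reacting atoms of `CO[C:5]1=[N:4][C@@H:9](c2ccc(C(C)=O)cc2)[CH2:3]1>>CO[C:5](/[N:4]=[CH:9]/c1ccc(C(C)=O)cc1)=[CH2:3]`: a methoxy group on C5 and a para-acetylphenyl group on C9. C3 is a methylene carrying two hydrogens, and N4 carries no substituent. C9 holds one hydrogen besides, and in the reactant as drawn it is a stereocentre, bonded to N4, to C3 and to the benzene ring. The acetyl group stands para to the ring carbon attached to C9, and none of its atoms is among the reacting ones.

The reactant as drawn is a four-membered ring of one nitrogen and three carbons, with one double bond inside it. Going round the ring, C5 is joined to N4, N4 to C9, C9 to C3 and C3 back to C5; the double bond is C5-N4, and the other three ring bonds are single. The product as drawn is an open chain. In it C3 is a terminal methylene doubly bonded to C5, C5 keeps the methoxy group, N4 is singly bonded to C5 and doubly bonded to C9, and C9 carries the aryl group and one hydrogen. The two double bonds of the chain flank the single bond C5-N4.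

Reactant and product are isomers: no atom enters or leaves, and the whole step is the opening of one ring in one molecule. Reading the two drawings against each other, one bond breaks, C3-C9, the ring bond between the methylene and the carbon bearing the aryl group. C3-C5 rises to a double bond, N4-C9 rises to a double bond and C5-N4 drops to a single bond.

Each number in a solvent rests on single points at the gas-phase geometries, in electronic energy at B3LYP-D3(BJ)/def2-SVP, and is set against the gas phase; the barrier is counted from the minimum at the reactant end of the path; up to 0.5 kcal/mol counts as about the same. For the opening of this ring, the calculation finds a barrier of 29.0 kcal/mol in the gas phase. Acetonitrile raises the barrier by 0.8 kcal/mol in the conductor-like model and raises it by 1.6 kcal/mol in SMD. Toluene raises the barrier by 0.4 kcal/mol in the conductor-like model and raises it by 1.1 kcal/mol in SMD: the first counts as about the same as in the gas phase. Between the two solvents in the conductor-like model the barrier differs by 0.4 kcal/mol, which counts as about the same. Charges are IAO charges. The labelled atoms are the methylene carbon C3, the ring nitrogen N4, the methoxy-bearing carbon C5 and the aryl-bearing carbon C9; at them C3-C9 breaks, C3-C5 rises to a double bond, N4-C9 rises to a double bond and C5-N4 drops to a single bond. At the transition state the labelled atoms bear about as much charge, signs aside, as at the reactant end of the path. Take 100 steps computed alike whose labelled atoms bear about as much charge, signs aside, at the transition state: acetonitrile in the conductor-like model lowers the barrier in 46 of them, leaves it about the same in 36 and raises it in 18; this step is among the 18 with the higher barrier; in SMD acetonitrile raises this step's barrier.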